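`C=C1CC[C:5](=[O:3])[C@@]2(C)CC[C@H](C(C)(C)O)C[C@H]12.[FeH2:6]<-1<-2(<-[C-]#[O+])<-[NH:1](CC[P:9]2(C)C)CC[P:4]1(C)C`

The organic partner is a ketone built on two fused six-membered rings, and its carbonyl group is bound in the ring as C5, with O3 on that carbon. The same ring carries a methylidene group, and C5 is bonded to the ring-fusion carbon that bears a methyl group. The second ring holds a side chain with a tertiary alcohol. The iron complex meets this ketone in the following step: `C=C1CC[C:5](=[O:3])[C@@]2(C)CC[C@H](C(C)(C)O)C[C@H]12.[FeH2:6]<-1<-2(<-[C-]#[O+])<-[NH:1](CC[P:9]2(C)C)CC[P:4]1(C)C>>C=C1CC[C@H:5]([O-:3])[C@@]2(C)CC[C@H](C(C)(C)O)C[C@H]12.[FeH+:6]<-1<-2(<-[P:4](CC[NH:1]2CC[P:9]1(C)C)(C)C)<-[C-]#[O+]`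

What happens here is the shift of a hydride from a pincer complex of iron to a carbonyl group, as far as the ion pair. At the start the two molecules lie together as one complex. Both geometries and energies stem from the neural network potential OrbMol v2. In the starting complex Fe6 bears carbon monoxide and an amine pincer with two dimethylphosphino arms. The nitrogen N1 is joined to P4 and to P9 through chains of two carbons, and it carries H1, while Fe6 carries both H6a and H6b. An arrow in the drawing is a bond whose two electrons come from the ligand. As the drawing has it, C5-H6a forms while Fe6-H6a breaks. In the end drawing, O3 bears a negative charge and Fe6 a positive one.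

The drawing leaves several matters open. Does H6a part fully from the metal, and what partner does O3 find? Though it is not drawn, at the end H6a is still held by Fe6 as well. The step ends at an ion pair, in which O3 is held by H1 on N1. Which spin state do the three points take? All three points were computed with paired spins, as a singlet. Which points have bond lengths? No bond lengths are given for the start and the end, as too few were checked.

How far has the hydride travelled at the saddle of the step? At the saddle point C5-H6a reads 1.64 Å, and at the transition state Fe6-H6a is 1.67 Å. What lies around the carbonyl group there? O3-C5 is 1.25 Å in the transition structure, while O3···H1 is 2.04 Å in the transition structure. N1-H1 reads 1.03 Å at the saddle point. How do the atoms around iron sit? Fe6-N1 is 2.08 Å in the transition structure, and Fe6-H6b measures 1.55 Å in the transition structure. At the transition state Fe6-P4 measures 2.17 Å, and Fe6-P9 reads 2.23 Å at the transition state.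

What does the shift cost? OrbMol v2 approximates ωB97M-V/def2-TZVPD; a small network taught at this level on like steps corrected its electronic energies. Zero-point energy is left out of the electronic energies, and a hydrogen moves in this step. Counting starts at the starting minimum, with gas-phase electronic energy. The hydride shift carries an 8.0 kcal/mol barrier. One arrangement and conformer of the partners was followed, and a lower one is not ruled out. The second minimum sits 4.6 kcal/mol above the first, leaving a return barrier of 3.4 kcal/mol. This is one step of the cycle, from a complex taken as formed.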